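A: The bonds to read off `COc1c(OC)c(OC)cc([C@@H]([C@@H]2COC([C@H]2C)=O)c2cc(OC)c(c(OC[CH:2]=[CH2:7])[c:5]2)OC)c1>>C1([C@H]([C@@H](CO1)[C@H](c1cc(OC)c(c(c1)OC)OC)c1cc(c(c2[c:5]1[C@H:2]([CH2:7])CO2)OC)OC)C)=O` are C2-C5, which forms, and C7-C2, which drops to a single bond. Nothing breaks outright.

B: What sits on the reacting atoms?

A: C5 is a ring carbon of the aryl group, has no hydrogen and carries the radical. One of its neighbours bears the oxygen of the allyl group. The other bears the carbon that links this ring to the second aryl ring and the lactone ring. C2 is the inner alkene carbon, bonded to the methylene group next to that oxygen, and C7 is the terminal methylene carbon.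

B: Which alkene carbon does C5 meet, as drawn?

A: C2, the inner one. In the product C2 is a ring atom, and C7 is a methylene radical outside the new ring. In kind, the step is an attack of an aryl radical on an allyl group that makes a five-membered ring.

B: How far apart are C2 and C5 at the saddle, and has C7-C2 begun to look like a single bond?

A: The computed structure has C2-C5 at 2.36 Å at the saddle, with C7-C2 measuring 1.34 Å at the transition state.

B: What do the two minima offer for comparison?

A: The reactant has C7-C2 measuring 1.32 Å in the path's first minimum. The product has C7-C2 of length 1.48 Å at the path's end, beside C2-C5 at 1.53 Å at the path's end.

B: How high is the barrier to closing this ring?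

A: For the energies, gas-phase electronic energy is meant, measured from the minimum at the start of the path. Both geometries and energies were produced by OrbMol v2, a neural network potential. The computation shows a barrier that comes to 1.7 kcal/mol. The path began from a single starting conformer.

B: And the balance between the two sides?

A: The step comes out with a reaction energy of -34.8 kcal/mol between the path's two minima. The potential mimics ωB97M-V in def2-TZVPD.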